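How high is the barrier of this step, and how far does the number differ from one level of theory to another?

Start with the drawing: `c1csc([C:5]#[N+:9][O-:8])c1.COC[CH:1]=[CH2:2]>>COC[C@H:1]1[O:8][N:9]=[C:5](c2cccs2)[CH2:2]1`. C5 carries the thiophene ring, joined through the ring carbon next to sulfur, and C5 is triply bonded to N9. N9 bears a positive formal charge and O8, attached to N9, a negative one. On the alkene, C1 carries the methoxymethyl group and C2 is a plain methylene end.

As drawn, from left to right, this step is a 1,3-dipolar cycloaddition of a nitrile oxide to an alkene.

Two bonds form, C5-C2 and O8-C1, C2-C1 drops to a single bond, and C5-N9 drops to a double bond. At the saddle point the reacting atoms C5, C2, C1, O8 and N9 form a ring of five atoms.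

The saddle point and the minima on both sides were optimised at B3LYP-D3(BJ)/def2-SVP, and every other level here is a single point on those geometries. Three questions are open. How high is the barrier at each level? What is the reaction energy at each level? And how far does each barrier lie from the one at the level of the geometries?

Energies are given in electronic energy at B3LYP-D3(BJ)/def2-SVP in the gas phase and a barrier is counted from the separated molecules, unless something else is named. The reference value for the climb is a barrier of 8.7 kcal/mol at B3LYP-D3(BJ)/def2-SVP in the gas phase, in electronic energy, above the separated molecules. Between the two ends of the step lies a reaction energy of -46.5 kcal/mol at B3LYP-D3(BJ)/def2-SVP in the gas phase, in electronic energy, between the separate, relaxed molecules of the two sides.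

What does M06-2X/6-311+G(d,p) make of the same structures? It returns a barrier of 14.1 kcal/mol at M06-2X/6-311+G(d,p)//B3LYP-D3(BJ)/def2-SVP in the gas phase, in electronic energy, above the separated molecules. For the whole step it returns a reaction energy of -51.4 kcal/mol at M06-2X/6-311+G(d,p)//B3LYP-D3(BJ)/def2-SVP in the gas phase, in electronic energy, between the separate, relaxed molecules of the two sides. With B3LYP-D3(BJ)/def2-SVP as the reference, M06-2X/6-311+G(d,p)//B3LYP-D3(BJ)/def2-SVP gives a barrier, counted from the separated molecules, that is 5.4 kcal/mol higher, in electronic energy in the gas phase.

Next comes the other basis set with that name, M06-2X/def2-TZVP. Its single points yield a barrier of 16.2 kcal/mol at M06-2X/def2-TZVP//B3LYP-D3(BJ)/def2-SVP in the gas phase, in electronic energy, above the separated molecules. The two ends of the step stand apart by a reaction energy of -48.7 kcal/mol at M06-2X/def2-TZVP//B3LYP-D3(BJ)/def2-SVP in the gas phase, in electronic energy, between the separate, relaxed molecules of the two sides. With B3LYP-D3(BJ)/def2-SVP as the reference, M06-2X/def2-TZVP//B3LYP-D3(BJ)/def2-SVP gives a barrier, counted from the separated molecules, that is 7.5 kcal/mol higher, in electronic energy in the gas phase.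

Now take ωB97X-D/def2-SVP. This single point yields a barrier of 12.4 kcal/mol at ωB97X-D/def2-SVP//B3LYP-D3(BJ)/def2-SVP in the gas phase, in electronic energy, above the separated molecules. For the whole step there is a reaction energy of -53.1 kcal/mol at ωB97X-D/def2-SVP//B3LYP-D3(BJ)/def2-SVP in the gas phase, in electronic energy, between the separate, relaxed molecules of the two sides. With B3LYP-D3(BJ)/def2-SVP as the reference, ωB97X-D/def2-SVP//B3LYP-D3(BJ)/def2-SVP gives a barrier, counted from the separated molecules, that is 3.7 kcal/mol higher, in electronic energy in the gas phase.

What happens at ωB97X-D/def2-TZVP? The climb comes out as a barrier of 15.2 kcal/mol at ωB97X-D/def2-TZVP//B3LYP-D3(BJ)/def2-SVP in the gas phase, in electronic energy, above the separated molecules. The step as a whole comes out as a reaction energy of -48.2 kcal/mol at ωB97X-D/def2-TZVP//B3LYP-D3(BJ)/def2-SVP in the gas phase, in electronic energy, between the separate, relaxed molecules of the two sides. With B3LYP-D3(BJ)/def2-SVP as the reference, ωB97X-D/def2-TZVP//B3LYP-D3(BJ)/def2-SVP gives a barrier, counted from the separated molecules, that is 6.5 kcal/mol higher, in electronic energy in the gas phase.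

One level remains, ωB97M-V/def2-TZVP. On the same structures it returns a barrier of 13.4 kcal/mol at ωB97M-V/def2-TZVP//B3LYP-D3(BJ)/def2-SVP in the gas phase, in electronic energy, above the separated molecules. For the two ends of the step it returns a reaction energy of -52.6 kcal/mol at ωB97M-V/def2-TZVP//B3LYP-D3(BJ)/def2-SVP in the gas phase, in electronic energy, between the separate, relaxed molecules of the two sides. With B3LYP-D3(BJ)/def2-SVP as the reference, ωB97M-V/def2-TZVP//B3LYP-D3(BJ)/def2-SVP gives a barrier, counted from the separated molecules, that is 4.7 kcal/mol higher, in electronic energy in the gas phase.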